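At the reactant end of the path stand two separate molecules, and the whole step, with labels on the reacting atoms, is drawn as `O=c1o[cH:3][cH:5][cH:8][c:2]1C(F)(F)F.O=[N+]([O-])c1ccc([C:7]#[CH:1])cc1>>O=C1O[C@H:3]2[CH:5]=[CH:8][C@:2]1(C(F)(F)F)[C:7](c1ccc([N+](=O)[O-])cc1)=[CH:1]2`. As drawn, from left to right, this step is a Diels-Alder reaction of a 2-pyrone with an alkyne. The first partner, `O=c1occcc1C(F)(F)F`, is a six-membered ring that holds one oxygen atom, with a carbonyl group beside that oxygen. The second partner, `C#Cc1ccc([N+](=O)[O-])cc1`, carries a carbon-carbon triple bond on a benzene ring, with a nitro group para to it.

Within the first ring, C2 carries the trifluoromethyl group and is bonded to the carbonyl carbon, C3 carries a hydrogen and is bonded to the ring oxygen, and C5 and C8 link C3 to C2. In the alkyne, C7 is the carbon attached to the benzene ring and C1 is the terminal carbon with its hydrogen. Two bonds form in this step: C2-C7 and C3-C1. As drawn, C8-C5 rises to a double bond, C5-C3 and C2-C8 each drop to a single bond, and C7-C1 drops to a double bond. The product is bicyclic: three bridges of two atoms each join C2 and C3, namely the carbonyl carbon with the ring oxygen, C5 with C8, and C7 with C1.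

The energies along the path need a convention: unless something else is named, an energy here is an electronic energy at B3LYP-D3(BJ)/def2-SVP in the gas phase, and a barrier is counted from the complex of the two partners. The bond orders are of Wiberg's kind, in the IAO basis. The atoms to watch are C3 and C1, then C2 and C7. At 25% of the stretch of the path in which the bonds change the electronic energy at B3LYP-D3(BJ)/def2-SVP in the gas phase is 23.4 kcal/mol above the complex of the two partners, with C2-C7 at 2.85 Å (bond order 0.14), C3-C1 at 1.91 Å (0.50).

Where does the transition state lie? The transition state lies at 26% of the stretch of the path in which the bonds change. The calculation gives a barrier of 23.5 kcal/mol in electronic energy above the complex of the two partners at B3LYP-D3(BJ)/def2-SVP in the gas phase. Beside it stands a barrier of 29.6 kcal/mol in electronic energy above the complex of the two partners at ωB97M-V/def2-TZVP//B3LYP-D3(BJ)/def2-SVP in the gas phase.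

How far have the bond changes come at the transition state? Judged by how far the bond changes have come at the transition state, 34% on average (under 40% early, over 60% late), the transition state is early; the per cent of the stretch says where it lies on the way, which is another measure.

Do C3-C1 and C2-C7 change together or one after the other? Along the path C2-C7 lags behind C3-C1. The path has a single stage.

The next atoms to look at are C2 and C7, where the remaining new bond closes. At 75% of the stretch of the path in which the bonds change the electronic energy at B3LYP-D3(BJ)/def2-SVP in the gas phase is 8.1 kcal/mol above the complex of the two partners, with C2-C7 at 2.10 Å (bond order 0.60), C3-C1 at 1.55 Å (0.94). At 75% of that stretch the path is not yet at its end: the energy there lies 33.5 kcal/mol above the minimum at the product end of the path. The step has a reaction energy of -25.4 kcal/mol in electronic energy between the minima at the two ends of the path at B3LYP-D3(BJ)/def2-SVP in the gas phase.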